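Start with what you can read off the drawing: `C[C:5](C)=[N+:4]=[N-:3].C[C:2]#[C:6]C1OCCO1>>C[C:5]1(C)[N:4]=[N:3][C:6](C2OCCO2)=[C:2]1C`. Look first at the groups on the reacting atoms. C5 carries two methyl groups and is bonded to N4, which carries the formal plus charge, and the terminal N3 carries the formal minus charge. On the other partner, C2 bears a methyl group, and C6 bears a ring holding two oxygen atoms. C2-C6 is drawn as a triple bond on the left and as a double bond on the right, and C5-N4 drops from a double bond to a single bond. Which bonds must form? There are two, C5-C2 and N3-C6. The new ring holds five atoms: C5, N4, N3, C6 and C2. C5 keeps both of its methyl groups.

The step drawn here, read from left to right, is a 1,3-dipolar cycloaddition of a diazo compound to an alkyne.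

So what would you expect from the structures alone? The forecaster reasoned that the two methyl groups on C5 would make the dipole reactive. It judged the alkyne a weak partner because it found no strong electron-withdrawing group on C2 or C6. The forecaster expected the cost of bending both partners to set the barrier. And the energy of the whole step? The forecaster reasoned that the diazo unit would carry much stored energy, and that the two new sigma bonds would release a great deal. It expected the new ring and the saturated ring carbon C5 to offset part of that.

Now for the numbers. The setting, unless another is named: electronic energy, ωB97M-V/def2-TZVP//B3LYP-D3(BJ)/def2-SVP, the gas phase, with a barrier measured from the complex of the two partners.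

How high is the saddle point? The calculation gives a barrier that comes to 18.1 kcal/mol above the complex of the two partners, in electronic energy at ωB97M-V/def2-TZVP//B3LYP-D3(BJ)/def2-SVP in the gas phase. The blind forecast of 17.0 kcal/mol for the barrier in electronic energy above the complex of the two partners at ωB97M-V/def2-TZVP//B3LYP-D3(BJ)/def2-SVP in the gas phase came out 1.1 kcal/mol too low, which counts as a hit.

But you can quote this same saddle point in other kinds of energy, so let us walk through them. What about zero-point energy? You then read a barrier that comes to 18.4 kcal/mol above the complex of the two partners, in electronic energy with zero-point energy at ωB97M-V/def2-TZVP//B3LYP-D3(BJ)/def2-SVP in the gas phase. And enthalpy? Here you have a barrier that comes to 17.2 kcal/mol above the complex of the two partners, in enthalpy at ωB97M-V/def2-TZVP//B3LYP-D3(BJ)/def2-SVP in the gas phase. Next comes free energy with every mode harmonic, which yields a barrier that comes to 21.5 kcal/mol above the complex of the two partners, in free energy (harmonic, 1 atm) at ωB97M-V/def2-TZVP//B3LYP-D3(BJ)/def2-SVP in the gas phase.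

What does the treatment of low modes after Grimme do? It gives each vibration an entropy between that of a harmonic oscillator and that of a free rotor, closer to the rotor the softer the vibration. That treatment brings you to a barrier that comes to 20.1 kcal/mol above the complex of the two partners, in free energy (low modes after Grimme, 1 atm) at ωB97M-V/def2-TZVP//B3LYP-D3(BJ)/def2-SVP in the gas phase.

Last comes the standard state. For harmonic modes, you now find a barrier that comes to 21.5 kcal/mol above the complex of the two partners, in free energy (harmonic, 1 M) at ωB97M-V/def2-TZVP//B3LYP-D3(BJ)/def2-SVP in the gas phase. With the low modes after Grimme, the calculation arrives at a barrier that comes to 20.1 kcal/mol above the complex of the two partners, in free energy (low modes after Grimme, 1 M) at ωB97M-V/def2-TZVP//B3LYP-D3(BJ)/def2-SVP in the gas phase.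

Where does the step lead? It ends at a reaction energy of -50.4 kcal/mol between the minima at the two ends of the path, in electronic energy at B3LYP-D3(BJ)/def2-SVP in the gas phase. The calculation reports a reaction energy of -56.4 kcal/mol between the minima at the two ends of the path, in electronic energy at ωB97M-V/def2-TZVP//B3LYP-D3(BJ)/def2-SVP in the gas phase. The blind forecast of -52.0 kcal/mol for the reaction energy in electronic energy between the minima at the two ends of the path at ωB97M-V/def2-TZVP//B3LYP-D3(BJ)/def2-SVP in the gas phase came out 4.4 kcal/mol too high.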